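`C[C:6]1=[C:5](C)CO[CH:2]=[N:1]1`

Student: If I quote a barrier for this ring closure, how much does the number depend on the level at which it is evaluated?

Tutor: Start with the ring of atoms in which the bonds change. At the saddle point the reacting atoms N1, C2, C5 and C6 form a ring of four atoms. Now read the structures. The reactant `C[C:6]1=[C:5](C)CO[CH:2]=[N:1]1` is a six-membered ring that holds an oxygen atom and a nitrogen atom. In it C6 carries a methyl group and is joined to N1, and C5 carries the other methyl group and the methylene group that leads on to the oxygen atom. C2 stands between that oxygen atom and N1.

In the product `C[C:6]1=[N:1][CH:2]2OC[C:5]21C` a new bond, C5-C2, forms across the ring. Around it the double bonds change places. C6-C5 drops to a single bond. C6-N1 rises to a double bond. C2-N1 drops to a single bond. The outcome is a bicycle in which two rings share the bond between C2 and C5.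

All of this happens in the same step, with one saddle point between two minima. These structures were optimised once, and each further level is a single point on them. For the conventions, the level is B3LYP-D3(BJ)/def2-SVP in the gas phase and the energies are given in electronic energy, unless something else is named; a barrier is counted from the minimum at the reactant end of the path.

Two questions are open. What does the dispersion term do to the barrier? And what happens to the barrier on going to the other level, with its own basis set?

Take the dispersion term as the opening item: at B3LYP-D3(BJ)/def2-SVP, in electronic energy, the D3(BJ) dispersion term moves the barrier, counted from the minimum at the reactant end of the path, by 0.4 kcal/mol, which counts as about the same.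

Next comes the change of level, where going from B3LYP-D3(BJ)/def2-SVP to M06-2X/def2-TZVP//B3LYP-D3(BJ)/def2-SVP, in electronic energy in the gas phase, moves the barrier, counted from the minimum at the reactant end of the path, by 0.7 kcal/mol, which counts as about the same.

How high, then, is the climb at each level? Set side by side, the barrier in electronic energy above the minimum at the reactant end of the path in the gas phase, always with the saddle point and the minima on both sides as optimised at B3LYP-D3(BJ)/def2-SVP, comes to 65.5 kcal/mol at B3LYP-D3(BJ)/def2-SVP, 65.1 kcal/mol at B3LYP/def2-SVP and 64.9 kcal/mol at M06-2X/def2-TZVP.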